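Which bonds have to be made and broken in `C[B:6](C)[O:2][C:9](c1cccc(F)c1)=[CH2:3].[CH2:7]=[O:8]>>C[B:6](C)[O:8][CH2:7][CH2:3][C:9](c1cccc(F)c1)=[O:2]`? Two bonds form, C3-C7 and B6-O8, and one breaks, O2-B6.

The step drawn here, read from left to right, is an aldol addition of a boron enolate to an aldehyde over a ring of six in which boron passes from the enolate's oxygen to the aldehyde's.

What are the two molecules on the left, and which of them carries the boron? The one with boron is the boron enolate of an aryl methyl ketone. In it, O2 links B6 to C9, and C9 is double-bonded to C3, the carbon at the open end of the enolate.

And its partner? The partner is formaldehyde, whose carbon C7 is double-bonded to O8.

What stands on the right? A single molecule stands there, a ketone with a boron-capped oxygen at the other end of its chain. From the carbonyl carbon C9 the chain runs through C3 and C7 to O8, and O8 now holds B6. O2 is the ketone's oxygen, bonded to C9 alone.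

What becomes of the bonds that stay in place, as drawn? C9-O2 rises to a double bond. C3-C9 drops to a single bond. O8-C7 drops to a single bond.

What sits at the reacting atoms beside these bonds? B6 bears two methyl groups. C9 bears a phenyl ring, and a fluorine stands on that ring meta to C9. The new C3-C7 bond joins two carbons, each with two hydrogens.

Both reaction energies are taken between the separate, relaxed molecules of the two sides, the reactant side's energy being taken off the product side's; the class is one in which two molecules become one; a single level serves throughout, B3LYP-D3(BJ)/def2-SVP in the gas phase, for geometries and harmonic frequencies too.

The correction of this step is +4.9 kcal/mol: its reaction energy is -36.7 kcal/mol in electronic energy and -31.8 kcal/mol with zero-point energy.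

The correction is a change in zero-point energy, the energy that every vibration keeps even at absolute zero: two molecules end as one, so free motion has turned into further vibrations, and the product side holds more zero-point energy.

Whatever the class, over 22,029 computed steps in which two molecules become one, the largest with 28 non-hydrogen atoms, the median correction is +4.5 kcal/mol, four in five from +3.4 kcal/mol to +5.6 kcal/mol; without a class to go by, the estimate is the electronic reaction energy plus 4.5 kcal/mol, give or take 1.1 kcal/mol. That margin comes from the classes counted, most of them cycloadditions, and holds less often outside them.

Among 54 counted steps of this class the median correction is +4.2 kcal/mol; +3.5 kcal/mol to +4.8 kcal/mol holds four in five; this step's own correction lies over that range.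

To estimate the reaction energy with zero-point energy of a further step of this class, add 4.2 kcal/mol to its electronic reaction energy and allow 0.7 kcal/mol (how far that range reaches from its median); what the margin covers is the correction's spread, not the error of a reaction energy.

For this step the count of molecules alone leads to -32.2 kcal/mol, the calculation to -31.8 kcal/mol: a gap of 0.4 kcal/mol, inside the count's margin of 1.1 kcal/mol.

By the class's median, -36.7 kcal/mol plus 4.2 kcal/mol, the estimate for this step is -32.5 kcal/mol: a gap of 0.7 kcal/mol to the computed -31.8 kcal/mol, inside the class's margin of 0.7 kcal/mol; of the two the rule by the count of molecules lands nearer; a step beyond the end of the class's range that lies nearer the median can still lie inside the class's margin, which is that range's longer side.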